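In `C=C(C)[C:9](=O)[C:6](=[O:8])[NH:5]N` two carbonyl carbons stand side by side. C9 carries an isopropenyl group and its own oxygen. C6 carries the oxygen O8 and the nitrogen N5, and N5 in turn bears a hydrogen and an amino group. C6 is thus held in the chain by two single bonds, one to C9 and one to N5, and it has nothing else on it but O8. The products are `[O+:8]#[C-:6]` and `C=C(C)[C:9](=O)[NH:5]N`. To release C6 and O8 as carbon monoxide, C6-C9 breaks and N5-C6 breaks, while N5-C9 forms as a new bond and joins the hydrazide nitrogen directly to the remaining carbonyl carbon. At the saddle point N5, C6 and C9 form a three-membered ring of reacting atoms, and O8 lies outside it.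

The saddle point and the minima on both sides of it were optimised at B3LYP-D3(BJ)/def2-SVP in the gas phase; the other levels are single points on those structures. How high is the barrier of this extrusion, and what does each of the other levels give for it? One convention comes before the energies: unless something else is named, an energy here is an electronic energy at B3LYP-D3(BJ)/def2-SVP in the gas phase, and a barrier is counted from the minimum at the reactant end of the path. For the climb from the reactant minimum to the three-membered ring, keeping the structures of the saddle point and of the minima on both sides as B3LYP-D3(BJ)/def2-SVP gave them, the barrier in electronic energy above the minimum at the reactant end of the path in the gas phase is 64.4 kcal/mol at B3LYP-D3(BJ)/def2-SVP, 65.4 kcal/mol at B3LYP/def2-SVP, 62.7 kcal/mol at M06-2X/def2-TZVP and 62.7 kcal/mol at ωB97M-V/def2-TZVP.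

What do the same levels give for the energy of the step as a whole? The level of the geometries yields a reaction energy in electronic energy between the minima at the two ends of the path at B3LYP-D3(BJ)/def2-SVP in the gas phase that comes to 7.3 kcal/mol. With the dispersion term left out, the step has a reaction energy in electronic energy between the minima at the two ends of the path at B3LYP/def2-SVP//B3LYP-D3(BJ)/def2-SVP in the gas phase that comes to 7.5 kcal/mol. Next comes a reaction energy in electronic energy between the minima at the two ends of the path at M06-2X/def2-TZVP//B3LYP-D3(BJ)/def2-SVP in the gas phase that comes to 0.1 kcal/mol. The remaining single points give a reaction energy in electronic energy between the minima at the two ends of the path at ωB97M-V/def2-TZVP//B3LYP-D3(BJ)/def2-SVP in the gas phase that comes to -0.2 kcal/mol.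

Now the shifts of the barrier against the level of the geometries, in the same order. As for the dispersion term, at B3LYP-D3(BJ)/def2-SVP, in electronic energy, the D3(BJ) dispersion term moves the barrier, counted from the minimum at the reactant end of the path, by 1.0 kcal/mol, which counts as about the same. In electronic energy in the gas phase, the change from B3LYP-D3(BJ)/def2-SVP to M06-2X/def2-TZVP//B3LYP-D3(BJ)/def2-SVP lowers the barrier, counted from the minimum at the reactant end of the path, by 1.7 kcal/mol. In electronic energy in the gas phase, the change from B3LYP-D3(BJ)/def2-SVP to ωB97M-V/def2-TZVP//B3LYP-D3(BJ)/def2-SVP lowers the barrier, counted from the minimum at the reactant end of the path, by 1.7 kcal/mol.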